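`[O-][N+:6]([C@@H:7]1[CH2:4][N:3]([CH2:2][CH2:1][N:8]1[CH3:5])/C=C(/SCc1ccc(Br)cc1)C(c1ccc(C(O)=O)cc1)=O)=[O:9]`

The neighbours come first: N8 bears the methyl carbon C5, C7 bears a nitro group through N6, and N3 bears a vinyl chain. That chain carries a ketone leading to a benzoic acid ring and a sulfur link leading to a bromobenzyl group. You asked how much it costs this ring to move, so here is the molecule: `[O-][N+:6]([C@@H:7]1[CH2:4][N:3]([CH2:2][CH2:1][N:8]1[CH3:5])/C=C(/SCc1ccc(Br)cc1)C(c1ccc(C(O)=O)cc1)=O)=[O:9]`. The moving part is the ring C1-C2-N3-C4-C7-N8. The motion is a piperazine ring leaving its chair. In the chair, N6 on C7 is axial and C5 on N8 is axial. Whether this chair is the lower of the two was not computed. OrbMol v2 (a neural network potential) provided energies and structures.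

The forecaster took the chair of a plain carbon ring as the reference point and thought several features here would bring the barrier beneath that figure. It reasoned that N3, with its lone pair delocalised into the enone, sat nearly planar, which flattened that end of the ring and left it partway toward the distorted geometry. It judged the carbon-nitrogen torsions softer than those of an all-carbon ring, though it allowed that the short bonds tightened the eclipsing a little. It saw the starting chair as unrelaxed, with the axial methyl pressing on the axial hydrogens at C2 and C4 and the axial nitro leaning over C1 and N3, and it reckoned that both groups would swing outward and release strain early. Against this it counted the near-eclipsing around C7-N8, which brought methyl and nitro together at a cost that rotating the nitro only partly removed. It dismissed the lost overlap between the N8 lone pair and the carbon-nitro bond as minor, and it treated the vinyl, ketone, benzyl sulfide and aryl groups as distant spectators. It concluded that the barrier would sit somewhat below that of the plain ring.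

Now follow the calculation along the path. The two minima are a chair and a boat-like form. A turn about C7-N6 comes with the motion. At the saddle point the total pucker of the ring comes to 0.47 Å; it is 0.54 Å in the chair and 0.71 Å in the boat-like form. The total of the bond angles around N8 moves from about 340° through 337° in the transition structure to about 345°. Counting starts at the starting minimum, in gas-phase electronic energy. The answer to your question is a barrier of 7.5 kcal/mol. The barrier is that of one starting conformer. The end lies at 0.0 kcal/mol against the start, which counts as level. The step ends short of the other chair, which was not calculated. Keep in mind where these figures come from. The potential stands in for ωB97M-V in def2-TZVPD. The guess of 7.5 kcal/mol for the barrier met the computed value.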